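The question is which bonds have to be made and broken between the labelled atoms of `O=C(C(F)(F)F)[C:1]#[N+:7][S-:3].CC[C:2]#[C:6]C(=O)OC>>CC[c:2]1[s:3][n:7][c:1](C(=O)C(F)(F)F)[c:6]1C(=O)OC`, and what is to be allowed for when the barrier of this step is carried between two kinds of calculation. The step drawn here, read from left to right, is a 1,3-dipolar cycloaddition of a nitrile sulfide to an alkyne.

C1-C6 and S3-C2 have to be made, and no bond is broken outright: C1-N7 and C6-C2 each go from a triple bond as drawn to a bond of the new ring. The nitrile sulfide `O=C([C:1]#[N+:7][S-:3])C(F)(F)F` is a chain of three reacting atoms, C1, N7 and S3, with a formal positive charge on the central N7 and a formal negative charge on the terminal S3. Its carbon end, C1, carries a trifluoroacetyl group; S3 carries no further group. The alkyne `CC[C:2]#[C:6]C(=O)OC` has two different ends: C2 carries an ethyl group and C6 carries a methyl ester group. The pairing as drawn joins the carbon end C1 to the ester-bearing C6, and the sulfur end S3 to the ethyl-bearing C2. The product `CC[c:2]1[s:3][n:7][c:1](C(=O)C(F)(F)F)[c:6]1C(=O)OC` holds a new five-membered ring of one sulfur, one nitrogen and three carbons. In it, C1 bears the trifluoroacetyl group and is bonded to C6, C6 keeps the ester group, and C2 bears the ethyl group and is bonded to S3. N7 and S3 carry no formal charge in the product.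

Counted from the separated molecules: electronic energies, gas phase, geometries from B3LYP-D3(BJ)/def2-SVP throughout. From B3LYP-D3(BJ)/def2-SVP to B3LYP-D3(BJ)/def2-TZVP this step's barrier goes from 2.3 kcal/mol to 5.3 kcal/mol: by +3.0 kcal/mol. Over 298 steps of the class, computed alike, that change has a median of +2.4 kcal/mol; its middle eight tenths run from +1.8 kcal/mol to +3.4 kcal/mol: this step lies inside that span. Add the class's median to a barrier at B3LYP-D3(BJ)/def2-SVP: in eight of ten or more of these steps the sum lay within 1.0 kcal/mol of the barrier at B3LYP-D3(BJ)/def2-TZVP; on a next step of the class allow for as much. For this step too the sum came within the allowance: 4.7 kcal/mol, 0.6 kcal/mol from its barrier at B3LYP-D3(BJ)/def2-TZVP.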